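Note to self: start at the reactant end, where the three-membered ring is intact. `N#C[C:3]1(C#N)[CH2:8][N:4]1c1ccc(-c2ccccn2)cc1` has C3, C8 and N4 as its ring atoms. C3 is a quaternary carbon with two cyano groups on it, C8 is a plain methylene carbon, and N4 carries the aryl group: a benzene ring with a pyridine ring at the para position, joined through the carbon next to the pyridine nitrogen.

Now the whole change as drawn: `N#C[C:3]1(C#N)[CH2:8][N:4]1c1ccc(-c2ccccn2)cc1>>N#C[C-:3](C#N)[N+:4](c1ccc(-c2ccccn2)cc1)=[CH2:8]`. As drawn, from left to right, this step is a ring opening of an aziridine to an azomethine ylide.

Reading the right-hand side against the left: C3-C8 breaks, so the ring is gone. N4-C8 rises to a double bond. C3 now has a formal negative charge and still holds both cyano groups. N4 has a formal positive charge and still holds the aryl group. The drawn product is an open chain of three atoms, with N4 in the centre, bonded to C3 and C8. The aryl group and the two cyano groups look the same on both sides, and one molecule goes to one molecule with the same atoms.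

Next come the energy and the state of C3-C8 along the way. For the numbers, what follows is electronic energy at B3LYP-D3(BJ)/def2-SVP in the gas phase wherever nothing else is named, with each barrier counted from the minimum at the reactant end of the path. For the bonds, by bond order is meant the Wiberg bond order in the IAO basis. The path has a single stage.

Keep an eye on C3-C8 along the path: 6% into the stretch of the path in which the bonds change, the electronic energy at B3LYP-D3(BJ)/def2-SVP in the gas phase stands at 9.6 kcal/mol above the minimum at the reactant end of the path; C3-C8 is 1.62 Å long (bond order 0.85).

At what point of the stretch does C3-C8 reach the middle of its change? C3-C8 reaches half of its change at 58% of the stretch of the path in which the bonds change.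

Where does the transition state lie? The transition state comes at 63% of that stretch. Judged by how far the bond changes have come, the transition state is central.

Back to C3-C8: 63% into the stretch of the path in which the bonds change, the electronic energy at B3LYP-D3(BJ)/def2-SVP in the gas phase stands at 24.1 kcal/mol above the minimum at the reactant end of the path; C3-C8 is 2.00 Å long (bond order 0.51). The point at 63% of that stretch is not the path's end: its energy stands 25.6 kcal/mol above the minimum at the product end of the path. The step as drawn has a -1.5 kcal/mol reaction energy in electronic energy between the minima at the two ends of the path at B3LYP-D3(BJ)/def2-SVP in the gas phase.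

How high is the barrier for this step? The step has a barrier in electronic energy above the minimum at the reactant end of the path at B3LYP-D3(BJ)/def2-SVP in the gas phase that comes to 24.1 kcal/mol. Right beside it stands a barrier in electronic energy above the minimum at the reactant end of the path at ωB97M-V/def2-TZVP//B3LYP-D3(BJ)/def2-SVP in the gas phase that comes to 32.3 kcal/mol. B3LYP-D3(BJ)/def2-SVP puts this step's reaction energy too low: on the same geometries ωB97M-V/def2-TZVP gives +6.4 kcal/mol. In electronic energy the step is therefore uphill, not downhill.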